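What could the forecaster see, and what was hidden from it? It saw the drawn structures, the bonds that change, the level and the medium, and it saw no number of the calculation.

The reaction as drawn is `C[N:6]([C:8](N)=[CH2:3])[CH:5](C)C>>C/[N:6]=[C:8](\N)[CH2:3][CH:5](C)C`.

Start with what the drawing settles. In the reactant C5, the carbon with two methyl groups, is bonded to N6. N6 also carries a methyl group and is bonded to C8. C8 carries an amino group and a double bond to the methylene end C3. In the product C5 is bonded to C3, and N6 has a double bond to C8. So C5-C3 forms and C5-N6 breaks, while N6-C8 rises to a double bond and C8-C3 drops to a single bond. C5 moves from one end of the three-atom chain N6, C8, C3 to the other.

What would that move cost? The forecaster reasoned that this is a shift of a saturated carbon across three atoms. It reasoned that C5 has to bridge the two ends in a ring of four atoms. The forecaster judged that arrangement unfavourable for the orbitals. It expected C5 to carry some positive charge at the saddle point, and mistakenly took the negative charge to be spread over the two nitrogens, though conjugation would share it between N6 and C3, not with the amino group. Charge separation was thought to stay costly. The forecaster inferred a figure for the barrier from these arguments.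

And the saddle point itself? The forecaster reasoned that a shift of this kind demands two long partial bonds. It expected C5 to stand roughly equidistant from N6 and C3, slightly closer to the nitrogen it is leaving. It guessed a distance for each of the two bonds. The forecaster concluded that the transition state should be central.

Before any energy can be weighed, its terms have to be fixed: unless something else is named, an energy here is an electronic energy at ωB97M-V/def2-TZVP on geometries from B3LYP-D3(BJ)/def2-SVP in the gas phase, and a barrier is counted from the minimum at the reactant end of the path. How high, then, is the saddle point? The barrier in electronic energy above the minimum at the reactant end of the path in the gas phase, always with the saddle point and the minima on both sides as optimised at B3LYP-D3(BJ)/def2-SVP, comes to 75.4 kcal/mol at B3LYP-D3(BJ)/def2-SVP, 82.6 kcal/mol at M06-2X/def2-TZVP and 80.4 kcal/mol at ωB97M-V/def2-TZVP. The blind forecast of 48.0 kcal/mol for the barrier in electronic energy above the minimum at the reactant end of the path at ωB97M-V/def2-TZVP//B3LYP-D3(BJ)/def2-SVP in the gas phase came out 32.4 kcal/mol too low.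

Where does C5 stand at that saddle point? Take the bond that forms. The optimised structures have a C5-C3 distance of 1.54 Å at the product end of the path and a C5-C3 distance of 2.51 Å at the transition state. The forecast of 2.25 Å for C5-C3 came out 0.26 Å too short.

The bond that breaks needs the same check. Here the optimised structures have a C5-N6 distance of 1.46 Å at the reactant end of the path and a C5-N6 distance of 2.25 Å at the transition state. The forecast of 2.20 Å for C5-N6 came out 0.05 Å too short, which counts as a hit.

How far has each bond changed by then? A measure has to be named: the charges are IAO charges and the bond orders are of Wiberg's kind, in the IAO basis, at B3LYP-D3(BJ)/def2-SVP. The two bonds at C5 show a C5-C3 bond order of 0.40 at the transition state and a C5-N6 bond order of 0.35. The chain between N6 and C3 shows an N6-C8 bond order of 1.47 and a C8-C3 bond order of 1.27. C5-C3 has made 40% of its change in bond order, and C5-N6 has made 64% of its change in bond order. Set side by side, C5-N6 is further along than C5-C3 at the transition state. On average the two forming and breaking bonds stand at 52% of their change in bond order at the transition state, with a synchronicity of 0.76 at the transition state. The path has a single stage.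

What remains is the look of the saddle point as a whole. The blind forecast that the transition state would be central holds: the saddle point is central.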